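Student: What happens to the atoms in `C/[N+:2]([CH2-:6])=[CH:3]/C#N.CC(=O)N[CH:4]=[CH2:1]>>CC(=O)N[C@H:4]1[C@H:3](C#N)[N:2](C)[CH2:6][CH2:1]1`, and how high is the barrier on the way?

Tutor: Two bonds have to be made, C3-C4 and C6-C1, and none has to break. C4-C1 and N2-C3 each drop to a single bond.

Now look at where those atoms sit. In the first reactant, `C/[N+:2]([CH2-:6])=[CH:3]/C#N`, N2 carries a methyl group, C6 is a methylene end, and C3 bears the cyano group. In the second reactant, `CC(=O)N[CH:4]=[CH2:1]`, C4 bears the amide nitrogen and C1 is the other methylene end. Read the pairs off the labels: C3 joins C4, C6 joins C1, and N2 stays between C3 and C6, so a ring closes. The product, `CC(=O)N[C@@H]1CCN(C)[C@H]1C#N`, holds a five-membered ring, with the amide nitrogen on one ring carbon and the cyano group on its neighbour.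

As drawn, from left to right, this step is a 1,3-dipolar cycloaddition of an azomethine ylide to an alkene.

The path we follow here goes through the endo transition state. For everything ahead, energies are given in electronic energy at B3LYP-D3(BJ)/def2-SVP in the gas phase, unless something else is named, and a barrier is counted from the complex of the two partners. Whenever the progress of a bond comes up, bond orders are Wiberg bond orders in the IAO basis.

Now we walk the path from the reactant end. Keep your eye on two pairs of atoms, C3 with C4 and C6 with C1. Where do these atoms stand near the start of the stretch in which the bonds change? 2% into the stretch of the path in which the bonds change, the electronic energy at B3LYP-D3(BJ)/def2-SVP in the gas phase stands at 5.2 kcal/mol above the complex of the two partners; C3-C4 is 2.97 Å long (bond order 0.04), C6-C1 is 2.76 Å long (0.07).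

At what share of that stretch is each of C3-C4 and C6-C1 half changed? C3-C4 is half changed at 62% of the stretch of the path in which the bonds change, and C6-C1 is half changed at 43% of that stretch.

Where does the transition state lie? The transition state comes at 37% of that stretch. Check C3, C4, C6 and C1 at that place: 37% into the stretch of the path in which the bonds change, the electronic energy at B3LYP-D3(BJ)/def2-SVP in the gas phase stands at 10.6 kcal/mol above the complex of the two partners; C3-C4 is 2.63 Å long (bond order 0.20), C6-C1 is 2.18 Å long (0.39).

At 37% of that stretch the path is not yet at its end: the energy there lies 52.4 kcal/mol above the minimum at the product end of the path. The step carries a reaction energy of -41.8 kcal/mol in electronic energy between the minima at the two ends of the path at B3LYP-D3(BJ)/def2-SVP in the gas phase.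

How high is the barrier that you asked about? The calculation gives a barrier in electronic energy above the complex of the two partners at B3LYP-D3(BJ)/def2-SVP in the gas phase that comes to 10.6 kcal/mol, and beside it stands a barrier in electronic energy above the complex of the two partners at ωB97M-V/def2-TZVP//B3LYP-D3(BJ)/def2-SVP in the gas phase that comes to 13.7 kcal/mol.

How far have the bond changes come at the transition state? Judged by how far the bond changes have come, the transition state is early.

And how many stages does the path have? The path has a single stage. With the geometries unchanged, a better level, ωB97M-V/def2-TZVP, gives this step a reaction energy of -52.2 kcal/mol.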